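How high is the barrier of this step, when one saddle point can be quoted as several different numbers?

Start with the groups as drawn: `C=C/C=C/[c:7]1o[cH:5][cH:2][cH:9]1.c1coc([CH:1]=[O:3])n1>>C=C/C=C/[C@@:7]12O[C@@H:5]([CH:2]=[CH:9]1)[C@H:1](c1ncco1)[O:3]2`. C7 of the furan ring carries the butadienyl chain and sits next to the ring oxygen. C5, on the other side of that oxygen, carries only hydrogen. C1 is the aldehyde carbon, bonded to O3 and to the oxazole ring at the carbon between its oxygen and nitrogen. As drawn, from left to right, this step is a hetero-Diels-Alder reaction of a diene with a heterodienophile. Two bonds form, C5-C1 and C7-O3. C1-O3 drops to a single bond, as do C5-C2 and C9-C7, and C2-C9 rises to a double bond. The reacting atoms form a ring of six atoms on this exo path.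

From the structures one would expect the furan ring to pay for giving up its delocalization. The forecaster reasoned, mistakenly, that the new carbon-oxygen bond at C7 would recover less energy than a carbon-carbon bond; in fact the two are of similar strength, and the extra cost lies in losing the strong carbonyl π bond. The forecaster thought that the oxazole ring on C1 would help the barrier modestly. The forecaster expected a moderately high barrier. It concluded that the reaction energy should be slightly negative.

Now fix the convention: the level is ωB97M-V/def2-TZVP//B3LYP-D3(BJ)/def2-SVP in the gas phase, the energies are given in electronic energy and a barrier is counted from the separated molecules, unless something else is named. For this saddle point the calculation gives a barrier of 21.3 kcal/mol above the separated molecules, in electronic energy at ωB97M-V/def2-TZVP//B3LYP-D3(BJ)/def2-SVP in the gas phase. The blind forecast of 27.0 kcal/mol for the barrier in electronic energy above the separated molecules at ωB97M-V/def2-TZVP//B3LYP-D3(BJ)/def2-SVP in the gas phase was 5.7 kcal/mol too high.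

Now go through the kinds of energy in turn. Zero-point energy is the vibrational energy that a molecule keeps even at absolute zero. With that term included, the saddle point stands at a barrier of 22.4 kcal/mol above the separated molecules, in electronic energy with zero-point energy at ωB97M-V/def2-TZVP//B3LYP-D3(BJ)/def2-SVP in the gas phase. Enthalpy comes next, with a barrier of 21.8 kcal/mol above the separated molecules, in enthalpy at ωB97M-V/def2-TZVP//B3LYP-D3(BJ)/def2-SVP in the gas phase. Going from electronic energy to enthalpy at B3LYP-D3(BJ)/def2-SVP in the gas phase moves the barrier, counted from the separated molecules, by 0.5 kcal/mol: the two values count as about the same.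

Passing to free energy, we reach a barrier of 35.2 kcal/mol above the separated molecules, in free energy (harmonic, 1 atm) at ωB97M-V/def2-TZVP//B3LYP-D3(BJ)/def2-SVP in the gas phase. A separate treatment of the low modes leads to a barrier of 36.5 kcal/mol above the separated molecules, in free energy (low modes after Grimme, 1 atm) at ωB97M-V/def2-TZVP//B3LYP-D3(BJ)/def2-SVP in the gas phase. Changing the standard state on that treatment brings a barrier of 34.6 kcal/mol above the separated molecules, in free energy (low modes after Grimme, 1 M) at ωB97M-V/def2-TZVP//B3LYP-D3(BJ)/def2-SVP in the gas phase. With harmonic modes, that standard state carries a barrier of 33.3 kcal/mol above the separated molecules, in free energy (harmonic, 1 M) at ωB97M-V/def2-TZVP//B3LYP-D3(BJ)/def2-SVP in the gas phase.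

Now look at where the step leads. The step ends with a reaction energy that comes to 10.9 kcal/mol between the minima at the two ends of the path, in electronic energy at ωB97M-V/def2-TZVP//B3LYP-D3(BJ)/def2-SVP in the gas phase. The geometry method yields a reaction energy that comes to 21.8 kcal/mol between the minima at the two ends of the path, in electronic energy at B3LYP-D3(BJ)/def2-SVP in the gas phase. The molecules of the two sides show a reaction energy that comes to 4.4 kcal/mol between the separate, relaxed molecules of the two sides, in electronic energy at ωB97M-V/def2-TZVP//B3LYP-D3(BJ)/def2-SVP in the gas phase. The blind forecast of -3.0 kcal/mol for the reaction energy in electronic energy between the separate, relaxed molecules of the two sides at ωB97M-V/def2-TZVP//B3LYP-D3(BJ)/def2-SVP in the gas phase was 7.4 kcal/mol too low.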